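`C/[N:3]=[N+:2](\C)[N-:8]C(=O)C(F)(F)F.C[C:6]#[C:5]C(F)(F)F>>C[N:3]1[N:2](C)[N:8](C(=O)C(F)(F)F)[C:5](C(F)(F)F)=[C:6]1C`

`CC(=O)[N-:8]/[N+:2](C)=[N:3]/C.C[C:6]#[C:5]C(F)(F)F>>CC(=O)[N:8]1[N:2](C)[N:3](C)[C:6](C)=[C:5]1C(F)(F)F`

One class holds both reactions shown: taken from left to right as drawn, either one is a 1,3-dipolar cycloaddition of an azimine to an alkyne.

The single change between the two structures is the group on N8: a trifluoroacetyl group in the trifluoroacetyl member, an acetyl group in the acetyl member. On the left-hand side of each member stand two molecules. One is the azimine, a chain of the three nitrogen atoms N3, N2 and N8, with a methyl group on N3 and another on N2, a positive formal charge on N2 and a negative one on N8. The other is the alkyne, with the triple bond C6-C5, a methyl group on C6 and a trifluoromethyl group on C5. On the right-hand side of each member stands one molecule, with a ring of five atoms: N3, N2, N8, C5 and C6. The right-hand side has two bonds that the left-hand side lacks, N3-C6 and N8-C5. No bond is gone: N3-N2 drops to a single bond, C6-C5 is a double bond on the right-hand side, and the formal charges on N2 and N8 have disappeared. The changed group sits directly on N8 on both sides, bonded through its carbonyl carbon, and N8 is an atom whose bonds change. The three fluorine atoms of the trifluoroacetyl member and the three hydrogen atoms of the acetyl member stand on the carbon bonded to that carbonyl carbon, two atoms away from N8.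

Right-hand side less left-hand side, taken between the separate, relaxed molecules of the two sides: that is either member's reaction energy; what is compared throughout is the reaction energy at B3LYP-D3(BJ)/def2-SVP in the gas phase; the structures of reactants and products were optimised once, at B3LYP-D3(BJ)/def2-SVP, and their harmonic frequencies come from that level too; reaction energies are ranked with their signs, the more negative being the lower, and not ranked at 1.0 kcal/mol or less apart; each free energy is that of ideal gases at 1 atm and 298.15 K; both reactions join two molecules into one; the entropy lost with the free motion of two molecules enters only the free energy, with a plus sign.

In electronic energy, -64.6 kcal/mol is computed as the reaction energy of the trifluoroacetyl member, -63.6 kcal/mol as that of the acetyl member, 1.0 kcal/mol from each other: no lower member is named.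

The trifluoroacetyl member's reaction energy in free energy amounts to -46.0 kcal/mol, the acetyl member's to -44.8 kcal/mol: a difference of 1.2 kcal/mol, and the trifluoroacetyl member lies lower.

The difference, the acetyl member's reaction energy less the trifluoroacetyl member's, is what a formal exchange would cost or give: the acetyl member's reaction forwards together with the trifluoroacetyl member's backwards.

From electronic energy to free energy, +18.6 kcal/mol is the shift of the trifluoroacetyl member's reaction energy and +18.8 kcal/mol that of the acetyl member's; the difference between the two changes by 0.2 kcal/mol, from +1.0 kcal/mol to +1.2 kcal/mol.

The count for this class covers 570 pairs built from 377 reactions: the median shift of a reaction energy is 17.1 kcal/mol in size, the median change of a difference 0.7 kcal/mol; eight in ten differences change by 1.3 kcal/mol or less; for the 447 pairs that can be ranked in electronic energy, the ranking in free energy is the same in 418, reversed in 1 and too close to call in 28; this pair is one of the pairs counted for the class.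

If a further pair from the class is to be judged, estimate the difference in free energy by the one in electronic energy; eight times out of ten the two lie within 1.3 kcal/mol; of the 447 ranked pairs the ranking survives in 418; single reaction energies are shifted at least twice as much, 17.1 kcal/mol against 0.7 kcal/mol in the median; the accuracy of the harmonic treatment is not what these counts test.

Carried over unchanged, this pair's difference would be off by 0.2 kcal/mol, within the 1.3 kcal/mol allowed; in electronic energy no lower member can be named, while in free energy the trifluoroacetyl member lies lower.

How often such an estimate holds was counted on some computed cases of the class; for further cases it may hold less often.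

With the geometries unchanged, a better level, ωB97M-V/def2-TZVP, gives electronic reaction energies of -62.0 kcal/mol for the trifluoroacetyl member and -61.4 kcal/mol for the acetyl member.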